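`N#Cc1ccc([N:5]=[N+:6]=[N-:3])cc1.C[C:7]([N+](=O)[O-])=[CH2:8]>>C[C@:7]1([N+](=O)[O-])[N:5](c2ccc(C#N)cc2)[N:6]=[N:3][CH2:8]1`

`C[N:5]=[N+:6]=[N-:3].C[C:7]([N+](=O)[O-])=[CH2:8]>>C[N:5]1[N:6]=[N:3][CH2:8][C@:7]1(C)[N+](=O)[O-]`

As drawn, from left to right, either reaction is a 1,3-dipolar cycloaddition of an azide to an alkene.

The alkene is the same in both members: a propene with a nitro group on its middle carbon. That middle carbon is C7, which carries the methyl group and the nitro group, and C8 is the methylene end of the double bond. The azide has the same working part in both members as well, a chain of three nitrogens running N5, N6, N3, with the substituent on N5 and nothing on N3.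

In both reactions two new bonds join the partners: N5-C7 forms and N3-C8 forms. C7-C8 drops to a single bond, and N5-N6 drops to a single bond. N6-N3 is drawn double on both sides. No atom leaves either molecule; azide and alkene simply join.

The one group that is changed sits on N5. In the 4-cyanophenyl member, N5 carries a benzene ring with a cyano group at the para position. In the methyl member, N5 carries a methyl group. N5 is one end of the new bond N5-C7, so the changed group stands directly on a reacting atom, and the cyano group lies further off, across the benzene ring.

Each product is a triazoline, a five-membered ring running N5, N6, N3, C8, C7 and back to N5. C8 is a ring methylene next to N3. C7 has four different neighbours: the methyl group, the nitro group, N5 and C8.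

The barriers are told in electronic energy, in the gas phase; a barrier means, for both members, the height above the separated molecules; two barriers that lie 1.0 kcal/mol or less apart count as too close to call; no structure is optimised anew for either level: the geometries are those of B3LYP-D3(BJ)/def2-SVP.

The 4-cyanophenyl member comes to a barrier of 19.9 kcal/mol at B3LYP/def2-SVP, the methyl member to one of 17.8 kcal/mol; the methyl member's is the lower by 2.1 kcal/mol.

The barriers at B3LYP-D3(BJ)/def2-SVP are 11.2 kcal/mol for the 4-cyanophenyl member and 10.3 kcal/mol for the methyl member; with 0.9 kcal/mol between the two, the barriers are too close to call.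

Between B3LYP/def2-SVP and B3LYP-D3(BJ)/def2-SVP the two barriers move by -8.7 kcal/mol (the 4-cyanophenyl member) and -7.5 kcal/mol (the methyl member); the methyl member's barrier less the 4-cyanophenyl member's makes a gap of -2.1 kcal/mol before the change and of -0.9 kcal/mol after, a move of 1.2 kcal/mol.

Among 490 counted pairs that 505 reactions of the class form, the sizes of the moves have these medians: 7.5 kcal/mol for a barrier, 0.6 kcal/mol for a gap; for eight of ten gaps the move is 1.3 kcal/mol or less; 267 of the pairs have a gap that is called at B3LYP/def2-SVP: at B3LYP-D3(BJ)/def2-SVP the order is kept in 218 of these, turned round in 1 and too close to call in 48; the count holds this pair too.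

Turning to a further pair of the class, carry the gap over from B3LYP/def2-SVP to B3LYP-D3(BJ)/def2-SVP unchanged and allow 1.3 kcal/mol, which covers eight cases of ten; a barrier by itself moves by 7.5 kcal/mol in the median, at least twice as far as a gap (0.6 kcal/mol); what is counted is how the change of level carries through a pair, not the error of either level.

Worked on this pair: a move of 1.2 kcal/mol, within the 1.3 kcal/mol that eight of ten keep; and the order that is called at B3LYP/def2-SVP cannot be called at B3LYP-D3(BJ)/def2-SVP.

How often such an estimate holds was counted on some computed cases of the class; for further cases it may hold less often.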